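`[CH:7]#[N+:2][CH2-:4].CC/[CH:9]=[CH:1]/[N+](=O)[O-]`

Two carbon-carbon bonds have to be made in this case, C7-C1 and C4-C9, and no bond of either partner is broken outright. The partners are `[CH:7]#[N+:2][CH2-:4]` and `CC/[CH:9]=[CH:1]/[N+](=O)[O-]`, and the product is `CC[C@@H:9]1[CH2:4][N:2]=[CH:7][C@H:1]1[N+](=O)[O-]`. In the three-atom partner C7 and C4 are the two ends, each joined to N2; as drawn, N2 carries the positive formal charge and C4 the negative one. In the nitroalkene, C1 bears the nitro group and C9 the ethyl group. C7 is joined to C1 and C4 to C9, so a five-membered ring closes, made up of C9, C4, N2, C7 and C1. Within that ring the drawn structures show two further changes: C1-C9 drops to a single bond, and C7-N2 drops from a triple to a double bond. The formal charges on N2 and C4 are gone in the product, and N2 ends up doubly bonded to C7.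

What the drawings leave open can be put as questions. Where on the path does the transition state lie? How high is the barrier? Does the path run through in one go, or does it pause between the two new bonds? How far has each new bond come at a given point of the path?

Some conventions are needed for what comes next: the bond orders are of Wiberg's kind, in the IAO basis and the charges are IAO charges. For the energies, the level is B3LYP-D3(BJ)/def2-SVP in the gas phase and the energies are given in electronic energy, unless something else is named; a barrier is counted from the complex of the two partners.

The walk starts at the reactant end, where the thing to look at is the separation of the two carbon pairs that are to be joined. In the calculation, at 1% of the stretch of the path in which the bonds change the electronic energy at B3LYP-D3(BJ)/def2-SVP in the gas phase is 2.8 kcal/mol above the complex of the two partners, with C7-C1 at 2.79 Å (bond order 0.05), C4-C9 at 2.76 Å (0.07).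

Next comes the top of the profile. The computed path has a 6.2 kcal/mol barrier in electronic energy above the complex of the two partners at B3LYP-D3(BJ)/def2-SVP in the gas phase. On the same geometries, the second treatment gives a 7.7 kcal/mol barrier in electronic energy above the complex of the two partners at ωB97M-V/def2-TZVP//B3LYP-D3(BJ)/def2-SVP in the gas phase. As for its place, the transition state comes at 33% of the stretch of the path in which the bonds change. On the same matter, judged by how far the bond changes have come, the transition state is early.

On the form of the profile, the path runs in one stage. How far along does each of the new bonds reach the midpoint of its change? For the bond at the nitro-bearing carbon, C7-C1 is half changed at 59% of the stretch of the path in which the bonds change. For the bond at the ethyl-bearing carbon, C4-C9 is half changed at 48% of that stretch.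

What remains is the product end, where the ring is to be inspected once more through the same two distances and their bond orders. There, at 96% of the stretch of the path in which the bonds change the electronic energy at B3LYP-D3(BJ)/def2-SVP in the gas phase is 48.9 kcal/mol below the complex of the two partners, with C7-C1 at 1.74 Å (bond order 0.87), C4-C9 at 1.65 Å (0.94).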